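Let us put both molecules on the board and read them as drawn. The first is `C[C:5]#[N+:2][O-:9]`: a chain of three reacting atoms, C5, N2 and O9, with a methyl group on C5, a formal positive charge on N2 and a formal negative charge on O9. The second is `O=C1C=C(Cl)C(=O)[CH:4]=[CH:1]1`: a six-membered ring that holds two carbonyl groups and two carbon-carbon double bonds. One of these double bonds carries the chlorine. The other one is C4-C1, and each of its carbons bears a hydrogen. C4 sits next to the carbonyl carbon that also neighbours the chlorine-bearing carbon. C1 sits next to the other carbonyl carbon.

Now the product, `C[C:5]1=[N:2][O:9][C@H:1]2C(=O)C=C(Cl)C(=O)[C@@H:4]12`. Here C5-C4 forms and O9-C1 forms, so a new ring is fused onto the old one along C4 and C1. In the drawing, C5-N2 goes from triple to double. C4-C1 drops to a single bond. The chlorine-bearing double bond and both carbonyl groups stand unchanged in the drawing. At the transition state the reacting atoms C5, N2, O9, C1 and C4 make a ring of five atoms.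

What do we want to know? How high is the barrier? Where on the path does the transition state lie? And is the change of the bonds spread over one stage or over several?

We need two conventions for the walk along the path. For the energies: energies are given in electronic energy at B3LYP-D3(BJ)/def2-SVP in the gas phase, unless something else is named, and a barrier is counted from the complex of the two partners. For the bonds: by bond order is meant the Wiberg bond order in the IAO basis.

We start at the reactant end and look at the two gaps that have to close, carbon to carbon and oxygen to carbon. In the calculation, at 4% of the stretch of the path in which the bonds change the electronic energy at B3LYP-D3(BJ)/def2-SVP in the gas phase is 6.9 kcal/mol above the complex of the two partners, with C5-C4 at 2.61 Å (bond order 0.05), O9-C1 at 2.52 Å (0.07).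

Next we look for the top of the profile, and we ask how the carbon end and the oxygen end of the three-atom chain stand there. Here, at 41% of that stretch the energy is 14.5 kcal/mol, with C5-C4 at 2.15 Å (bond order 0.32), O9-C1 at 2.21 Å (0.27). On the location of that top, the transition state comes at 41% of the stretch of the path in which the bonds change, and judged by how far the bond changes have come, the transition state is early. The path's own level yields a barrier in electronic energy above the complex of the two partners at B3LYP-D3(BJ)/def2-SVP in the gas phase that comes to 14.5 kcal/mol. A single-point energy on the same geometries gives a barrier in electronic energy above the complex of the two partners at ωB97M-V/def2-TZVP//B3LYP-D3(BJ)/def2-SVP in the gas phase that comes to 16.1 kcal/mol.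

Then the question of stages. The computed bond orders say that along the path the bonds change in one stage. For each new bond we can also mark its midpoint: C5-C4 reaches half of its change at 51% of the stretch of the path in which the bonds change, and O9-C1 reaches half of its change at 59% of that stretch.

What remains is the product end, where we look at the same two contacts once again, now as edges of the new ring. The computed path shows that at 96% of the stretch of the path in which the bonds change the electronic energy at B3LYP-D3(BJ)/def2-SVP in the gas phase is 16.7 kcal/mol below the complex of the two partners, with C5-C4 at 1.57 Å (bond order 0.92), O9-C1 at 1.62 Å (0.81).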